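`N#CC/[CH:9]=[S+:3]/[O-:2].C[C:4]#[C:5]Br`

Both reactions start from the same molecule, `N#CC/[CH:9]=[S+:3]/[O-:2]`, and in both its C9, S3 and O2 meet an alkyne with a methyl group on C4. In both, C9-C4 and O2-C5 form, and at the transition state the reacting atoms make a ring of five atoms. One group differs: C5 carries a bromo group in `C[C:4]#[C:5]Br` and a 3-furyl group in `C[C:4]#[C:5]c1ccoc1`. The change sits directly on an atom that gains a bond, and next to C4, which gains the other one.

What has to be known? Does a swap at C5 touch the barrier at all? Does it reach only O2-C5, or C9-C4 as well?

Energies come first, and their terms have to be plain: barriers are counted from the separated molecules; unless something else is named they are given in electronic energy, in the gas phase, at ωB97M-V/def2-TZVP//B3LYP-D3(BJ)/def2-SVP. From the bromo member to the 3-furyl member the barrier in electronic energy above the separated molecules at ωB97M-V/def2-TZVP//B3LYP-D3(BJ)/def2-SVP in the gas phase goes down by 1.1 kcal/mol, from 23.5 kcal/mol to 22.4 kcal/mol. Is that figure tied to one method? A second reckoning on the same structures comes to a barrier for the bromo member of 13.2 kcal/mol in electronic energy above the separated molecules at B3LYP-D3(BJ)/def2-SVP in the gas phase, and beside it stands a barrier for the 3-furyl member of 12.2 kcal/mol in electronic energy above the separated molecules at B3LYP-D3(BJ)/def2-SVP in the gas phase.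

An energy alone leaves the saddle point unseen, and a sceptic wants the bonds one at a time, with a yardstick: by bond order is meant the Wiberg bond order in the IAO basis, at B3LYP-D3(BJ)/def2-SVP. The group stands on C5. The bond to ask about next is O2-C5: how long is it in each member? O2-C5 at the transition state of the 3-furyl member, 2.28 Å, is longer than that bond at the transition state of the bromo member, 2.20 Å. And C9-C4, at the other alkyne carbon? C9-C4 at the transition state of the bromo member, 2.28 Å, is longer than that bond at the transition state of the 3-furyl member, 2.19 Å.

How far have the two new bonds come? The mean share of their change in bond order that the two forming bonds have made at the transition state of the bromo member, 28%, and that at the transition state of the 3-furyl member, 29%, are about the same. And where on the path does that place each transition state? The transition state is early in both members. How evenly do the bonds change? The synchronicity at the transition state of the 3-furyl member, 0.77, is smaller than that at the transition state of the bromo member, 0.87. Where does the step end? The reaction energy in electronic energy between the separate, relaxed molecules of the two sides at ωB97M-V/def2-TZVP//B3LYP-D3(BJ)/def2-SVP in the gas phase for the bromo member, -57.8 kcal/mol, is lower than that for the 3-furyl member, -54.1 kcal/mol.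

Does the C9-C4 distance at the transition state go along with the barrier here?

In this pair the lower barrier in electronic energy above the separated molecules at ωB97M-V/def2-TZVP//B3LYP-D3(BJ)/def2-SVP in the gas phase goes with the shorter C9-C4 distance at the transition state.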